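How far along its path does the saddle point of this step lie, and how does that stand among steps of its kind?

Let us go slowly, and begin with what the drawing offers: the groups that sit on or next to the reacting atoms in `CC/[C:8](C(=[OH+])[CH:3]=[CH2:2])=[CH:5]\C(F)(F)F>>CC[C:8]1=C(O)[CH+:3][CH2:2][C@H:5]1C(F)(F)F`. The left side is one open-chain cation, and the right side is one cyclic cation. Take the left side. In the middle of the chain stands an unlabelled carbon, which we can call the oxygen-bearing carbon. It has a double bond to an oxygen, and that oxygen carries one hydrogen and the formal positive charge. Two arms leave this carbon. One arm is a vinyl group: C3 is attached to the oxygen-bearing carbon and bears one hydrogen, and C2 is a methylene end with two hydrogens and no other group. The other arm begins at C8, which bears an ethyl group and has a double bond to C5. C5 carries one hydrogen and a trifluoromethyl group. The two atoms at the ends of the arms are thus a bare methylene end, C2, and a carbon with a trifluoromethyl group, C5.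

As drawn, from left to right, this step is a Nazarov cyclisation.

Now trace the atoms along the chain: C2, C3, the oxygen-bearing carbon, C8, C5. The two ends of that run are C2 and C5, so a bond between them closes a ring. The C2-C5 bond forms, and it is the one bond that forms in this step. No bond breaks. The C2-C3 bond drops to a single bond, and the C8-C5 bond drops to a single bond.

The product is a ring of five carbons. Walk around it on the right side of the drawing. C2 is now a methylene group between C3 and C5. C3 has its one hydrogen and carries the formal positive charge. The oxygen-bearing carbon now has a hydroxyl group, and a ring double bond joins it to C8. C8 keeps its ethyl group. C5 keeps its hydrogen and its trifluoromethyl group, and it is drawn as a stereocentre.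

Counted from the minimum at the reactant end of the path, the energies are electronic, at B3LYP-D3(BJ)/def2-SVP in the gas phase; how far a bond has come is measured by the share made of its change in Wiberg bond order from end to end of the path. The step has a barrier of 12.2 kcal/mol and a reaction energy of -16.9 kcal/mol. The saddle point has C2-C5 at 2.20 Å (bond order 0.38). The forming bond has come 36% of its way at the saddle point; the 134 steps of its class computed alike show a median of 40%, eight of ten between 33% and 50%: this step lies inside that span. Up to a reaction energy of -5.8 kcal/mol, their median, these steps make up the half with the lower reaction energies, with saddle points at a median of 36%; the other half at 46%: in this class the bonds have come less far at the saddle points of the steps with the lower reaction energies; this step is of the half with the lower reaction energies. Three classes, computed alike and ordered by their median reaction energies, each with that median and, behind it, the median of how far the bonds have come at its saddle points: 244 steps of the kind a [4+2] cycloaddition of an alpha-oxoketene with an alkyne to a 4H-pyran-4-one: -58.4 kcal/mol, 24%; 53 steps of the kind a 1,3-dipolar cycloaddition of a diazo compound to an imine: -14.6 kcal/mol, 37%; this step's own class, 134 steps: -5.8 kcal/mol, 40%. Within 10 points of the median of this step's class: there lie eight of ten or more of its steps, and so much a next step of the class has to allow for; less far the lower that next step's reaction energy.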